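We start with the left side of the board: `[H]/N=[CH:4]\OC(N)=O.O=[C:7]=[O:8]>>[H]/N=[C:4](\OC(N)=O)[C:7](=O)[OH:8]`. Two molecules stand there: an imine whose carbon carries one hydrogen and the oxygen of a carbamate group, and carbon dioxide beside it. As drawn, C7-C4 forms, O8-H4 forms and C4-H4 breaks, and the reacting atoms close a ring of four atoms at the transition state. In the calculation, at the reactant end of the path the two partners lie side by side in one complex.

Reactant end of the path, transition state, product end: in that order, the named atoms' IAO charges, at B3LYP-D3(BJ)/def2-SVP, in e: C4 0.22, 0.07, 0.31; H4 0.15, 0.34, 0.36; O8 -0.33, -0.42, -0.44; C7 0.68, 0.65, 0.50.

C4 is the imine carbon, doubly bonded to nitrogen and singly bonded to the carbamate oxygen. C4 is more negative at the transition state than at either end of the path: by 0.15 e than at the reactant end, by 0.24 e than at the product end. H4 is the hydrogen on that imine carbon, and in the product it sits on the hydroxyl oxygen of the new carboxylic acid group. The largest shift toward positive charge among the named atoms on the way to the transition state is H4's: 0.19 e.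

Once more in the order reactant end of the path, transition state, product end, the bonds that change have these Wiberg orders (IAO basis, at B3LYP-D3(BJ)/def2-SVP): C7-C4 0.00, 0.33, 0.91; O8-H4 0.00, 0.37, 0.78; C4-H4 0.91, 0.32, 0.00; C7-O8 1.95, 1.44, 1.14.

We look at the imine carbon again, where one bond to hydrogen is traded for one bond to the carbon of carbon dioxide. Among the bonds that form or break the one furthest along at the transition state is C4-H4, which breaks, at 64% of its change in bond order; the one least far along is C7-C4, which forms, at 36%. Over the bonds that form or break (C7-C4, O8-H4 and C4-H4), and not over those that only change their order, the synchronicity at the transition state comes to 0.85; at 1 all of them would have gone through the same share of their change in bond order.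

Added up over the changing bonds that end at one atom, the Wiberg orders at the reactant end of the path, at the transition state and at the product end come to: C4 (C7-C4 and C4-H4): 0.91, 0.65, 0.91, lowest at the transition state; H4 (O8-H4 and C4-H4): 0.91, 0.69, 0.78, at the transition state neither lowest nor highest by as much as 0.10.

Where a labelled atom with two or more changing bonds is more negative at the transition state than at either end of the path, the sum of these bonds' orders is lowest at the transition state, by 0.10 or more against both ends, in 95 of every 100 such atoms in the steps computed for this set as this one was, neither lowest nor highest by that much in 5, and highest in 0; C4 belongs to the 95 with the lowest sum at the transition state.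

For the passage of H4 through the ring of four atoms, the computed climb is a 79.3 kcal/mol barrier in electronic energy above the separated molecules at ωB97M-V/def2-TZVP//B3LYP-D3(BJ)/def2-SVP in the gas phase.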